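How high is the barrier for the addition of `[CH2:7]=[CH2:6]` to `C[C:4](C)=[S+:5][O-:2]` at each of five levels of theory, and how far does each value stand from that of the level used for the geometries?

At the saddle point, the reacting atoms form a ring of five atoms: C4, C7, C6, O2 and S5. Two bonds form, C4-C7 and O2-C6, and they tie the carbon and the oxygen of `C[C:4](C)=[S+:5][O-:2]` to the two ends of `[CH2:7]=[CH2:6]`. C4-S5 drops to a single bond, C7-C6 drops to a single bond, and the product is `CC1(C)CCOS1`. The saddle point and the minima on both sides were optimised at B3LYP-D3(BJ)/def2-SVP, and every other level is a single point on those geometries. What does each level give for the barrier and for the reaction energy? How far does each barrier stand from that of the geometry's own level?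

As the convention for this answer, the level is B3LYP-D3(BJ)/def2-SVP in the gas phase and the energies are given in electronic energy, unless something else is named; a barrier is counted from the separated molecules. The geometry's own level gives a 13.7 kcal/mol barrier in electronic energy above the separated molecules at B3LYP-D3(BJ)/def2-SVP in the gas phase. A single point with a second basis set comes to a 21.2 kcal/mol barrier in electronic energy above the separated molecules at B3LYP-D3(BJ)/def2-TZVP//B3LYP-D3(BJ)/def2-SVP in the gas phase. Two further functionals then appear with the basis set of the optimisation. The calculation with the first of them yields a 13.3 kcal/mol barrier in electronic energy above the separated molecules at PBE0-D3(BJ)/def2-SVP//B3LYP-D3(BJ)/def2-SVP in the gas phase. The second of them yields an 18.4 kcal/mol barrier in electronic energy above the separated molecules at ωB97X-D/def2-SVP//B3LYP-D3(BJ)/def2-SVP in the gas phase. The last single point pairs another functional with the second basis set and arrives at a 23.7 kcal/mol barrier in electronic energy above the separated molecules at ωB97M-V/def2-TZVP//B3LYP-D3(BJ)/def2-SVP in the gas phase.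

The reaction energies come in the same order of levels. The geometry's own level gives a reaction energy of -39.4 kcal/mol in electronic energy between the separate, relaxed molecules of the two sides at B3LYP-D3(BJ)/def2-SVP in the gas phase. The second basis set brings a reaction energy of -22.9 kcal/mol in electronic energy between the separate, relaxed molecules of the two sides at B3LYP-D3(BJ)/def2-TZVP//B3LYP-D3(BJ)/def2-SVP in the gas phase. The two further functionals on the basis set of the optimisation yield, in turn, a reaction energy of -46.4 kcal/mol in electronic energy between the separate, relaxed molecules of the two sides at PBE0-D3(BJ)/def2-SVP//B3LYP-D3(BJ)/def2-SVP in the gas phase, and then a reaction energy of -44.9 kcal/mol in electronic energy between the separate, relaxed molecules of the two sides at ωB97X-D/def2-SVP//B3LYP-D3(BJ)/def2-SVP in the gas phase. The last single point arrives at a reaction energy of -31.7 kcal/mol in electronic energy between the separate, relaxed molecules of the two sides at ωB97M-V/def2-TZVP//B3LYP-D3(BJ)/def2-SVP in the gas phase.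

That leaves the distance of each barrier from the geometry's own level, again in the same order. For the second basis set, in electronic energy in the gas phase, the change from B3LYP-D3(BJ)/def2-SVP to B3LYP-D3(BJ)/def2-TZVP//B3LYP-D3(BJ)/def2-SVP raises the barrier, counted from the separated molecules, by 7.5 kcal/mol. For the first of the two further functionals, in electronic energy in the gas phase, the change from B3LYP-D3(BJ)/def2-SVP to PBE0-D3(BJ)/def2-SVP//B3LYP-D3(BJ)/def2-SVP moves the barrier, counted from the separated molecules, by 0.4 kcal/mol, which counts as about the same. For the second of them, in electronic energy in the gas phase, the change from B3LYP-D3(BJ)/def2-SVP to ωB97X-D/def2-SVP//B3LYP-D3(BJ)/def2-SVP raises the barrier, counted from the separated molecules, by 4.6 kcal/mol. For the last single point, in electronic energy in the gas phase, the change from B3LYP-D3(BJ)/def2-SVP to ωB97M-V/def2-TZVP//B3LYP-D3(BJ)/def2-SVP raises the barrier, counted from the separated molecules, by 9.9 kcal/mol.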